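Which bonds have to be made, and which have to give way, in `CC(=O)[N-:5][N+:4](C)=[CH2:2].c1ccc([C:8]#[CH:9])nc1>>CC(=O)[N:5]1[N:4](C)[CH2:2][C:8](c2ccccn2)=[CH:9]1`? Two bonds form, C2-C8 and N5-C9. No bond breaks outright. C2-N4 drops to a single bond, and C8-C9 drops to a double bond.

The step drawn here, read from left to right, is a 1,3-dipolar cycloaddition of an azomethine imine to an alkyne.

What do you have on the left? The azomethine imine `[CH2:2]=[N+:4](C)[N-:5]C(C)=O` is neutral overall and carries two formal charges, the negative one on N5 and the positive one on N4. N5 also bears an acetyl group. N4 bears a methyl group, and C2 is a methylene end with two hydrogens. Its partner `[CH:9]#[C:8]c1ccccn1` is a pyridine ring with an alkyne on the ring carbon next to the ring nitrogen. Which alkyne carbon is which? C8 is the one attached to the pyridine ring, and C9 is the terminal one, with a single hydrogen.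

And on the right? You have one molecule, `CC(=O)[N:5]1[CH:9]=[C:8](c2ccccn2)[CH2:2][N:4]1C`, and the formal charges on N4 and N5 are gone. Count round its ring and you meet five atoms: two nitrogens side by side and three carbons. Which end has met which? The methylene end C2 is now bonded to C8, the alkyne carbon that bears the pyridine ring, and N5 is bonded to C9, the carbon with the hydrogen. N5 now has three neighbours: N4, C9 and the acetyl carbon. N4 has N5, C2 and its methyl group.

All energies are electronic energies in the gas phase; the two levels differ in how the energy is computed, not in the structures: the geometries are those of B3LYP-D3(BJ)/def2-SVP; each reaction energy is taken between the separate, relaxed molecules of the two sides.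

At B3LYP-D3(BJ)/def2-SVP this step's reaction energy is -70.9 kcal/mol; at ωB97M-V/def2-TZVP it is -68.2 kcal/mol; that is a shift of +2.7 kcal/mol.

In this class, with 137 steps counted, the shift has a median of +1.7 kcal/mol, eight of ten from +0.7 kcal/mol to +2.8 kcal/mol; among those counted, this step lies inside that span.

With a further step of this class in hand, its reaction energy at B3LYP-D3(BJ)/def2-SVP plus 1.7 kcal/mol stands for the one at ωB97M-V/def2-TZVP; 1.1 kcal/mol is the margin, as far as that span reaches from the median; that margin is on the change of level alone.

Worked on this step, -70.9 kcal/mol plus 1.7 kcal/mol makes -69.2 kcal/mol; at ωB97M-V/def2-TZVP the calculation gives -68.2 kcal/mol; the two values lie 1.0 kcal/mol apart, inside the margin.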